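What sits on the reacting atoms? You can read it off the drawing: `COC(=O)[C:1](C#N)=[N+:6]=[N-:7].CC[C:8](C)=[S:2]>>CC[C@:8]1(C)[N:7]=[N:6][C@:1](C#N)(C(=O)OC)[S:2]1`. The step drawn here, read from left to right, is a 1,3-dipolar cycloaddition of a diazo compound to a thiocarbonyl group. Start on the left with `COC(=O)[C:1](C#N)=[N+:6]=[N-:7]`. Which groups does its carbon C1 carry? Two: a methyl ester group, attached through its carbonyl carbon, and a cyano group, attached through its nitrile carbon. C1 bears no hydrogen. It is double-bonded to N6, and N6 is double-bonded to the end nitrogen N7. Where are the formal charges? N6 is drawn with a plus and N7 with a minus, and the molecule as a whole is neutral. Now turn to the other molecule, `CC[C:8](C)=[S:2]`. Its carbon C8 carries an ethyl group and a methyl group, and a double bond joins C8 to the sulfur S2. C8 bears no hydrogen either. Which atoms meet? The sulfur S2 meets the diazo carbon C1, and the end nitrogen N7 meets the thiocarbonyl carbon C8. Two bonds form: C1-S2 and N7-C8. In the same step C1-N6 drops to a single bond, and S2-C8 drops to a single bond. N6-N7 is drawn as a double bond on both sides of the arrow. At the saddle point the reacting atoms form a ring of five atoms. What do you get at the end? The product holds a new five-membered ring of C1, S2, C8, N7 and N6, and it carries no formal charges. C1 now bears the ester and cyano groups between S2 and N6, and C8 bears the ethyl and methyl groups between S2 and N7. Both carbons are drawn as stereocentres. Both barriers are electronic energies in the gas phase, counted from the separated molecules, on geometries from B3LYP-D3(BJ)/def2-SVP. From B3LYP-D3(BJ)/def2-SVP to ωB97M-V/def2-TZVP this step's barrier goes from 7.7 kcal/mol to 13.7 kcal/mol: by +6.0 kcal/mol. Eight of ten of the 34 steps of its class computed alike show a move between +3.2 kcal/mol and +4.8 kcal/mol, with a median of +4.2 kcal/mol: this step lies over the upper end of that span. The barrier at B3LYP-D3(BJ)/def2-SVP with the class's median added came within 1.0 kcal/mol of the barrier at ωB97M-V/def2-TZVP in eight of ten or more of these steps: allow for as much on a next step of the class. This step's own sum, 11.9 kcal/mol, misses its barrier at ωB97M-V/def2-TZVP by 1.8 kcal/mol: more than the allowance; with nothing added the two barriers lie 6.0 kcal/mol apart; this step is one of the 34 steps counted.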